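Bonds in `FC(F)(F)[C:4]1=[CH:7][C@H:2](Oc2ccccc2)[O:1]1>>FC(F)(F)[C:4](/[CH:7]=[CH:2]/Oc1ccccc1)=[O:1]`: O1-C2 breaks, and nothing new forms between atoms that were apart. The reactant has a four-membered ring. Its atoms run O1, C2, C7, C4, with the trifluoromethyl group on C4 and the phenoxy group on C2. Reading across to the product, O1-C4 rises to a double bond, C7-C2 rises to a double bond and C4-C7 drops to a single bond. As drawn, from left to right, this step is a four-electron ring opening of a 2H-oxete.

Note for later, on where the structures come from: the saddle point and the minima on both sides were optimised at B3LYP-D3(BJ)/def2-SVP in gas phase, and every other level below is a single point on those structures. Three things are open for me. How high is the barrier at each level? What reaction energy comes with it? How far does each barrier lie from the one at the geometry's own level?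

Unless something else is named, an energy here is an electronic energy at B3LYP-D3(BJ)/def2-SVP in the gas phase and a barrier is counted from the reactant at its lowest located minimum. Starting from the geometry's own level, the calculation gives a 9.2 kcal/mol barrier above the reactant at its lowest located minimum, in electronic energy at B3LYP-D3(BJ)/def2-SVP in the gas phase. The step comes with a reaction energy of -30.5 kcal/mol between the reactant and the product, each at its lowest located minimum, in electronic energy at B3LYP-D3(BJ)/def2-SVP in the gas phase.

Now the same functional with a second basis set. What barrier appears there? The calculation has an 8.8 kcal/mol barrier above the reactant at its lowest located minimum, in electronic energy at B3LYP-D3(BJ)/6-31G(d)//B3LYP-D3(BJ)/def2-SVP in the gas phase. Beside it stands a reaction energy of -30.4 kcal/mol between the reactant and the product, each at its lowest located minimum, in electronic energy at B3LYP-D3(BJ)/6-31G(d)//B3LYP-D3(BJ)/def2-SVP in the gas phase. From B3LYP-D3(BJ)/def2-SVP to B3LYP-D3(BJ)/6-31G(d)//B3LYP-D3(BJ)/def2-SVP the barrier, counted from the reactant at its lowest located minimum, moves by 0.4 kcal/mol: the two values count as about the same; both barriers are in electronic energy in the gas phase.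

On to the next functional, taken with two basis sets in turn. Its first basis set brings a 14.0 kcal/mol barrier above the reactant at its lowest located minimum, in electronic energy at M06-2X/6-311+G(d,p)//B3LYP-D3(BJ)/def2-SVP in the gas phase. With that barrier goes a reaction energy of -27.2 kcal/mol between the reactant and the product, each at its lowest located minimum, in electronic energy at M06-2X/6-311+G(d,p)//B3LYP-D3(BJ)/def2-SVP in the gas phase. From B3LYP-D3(BJ)/def2-SVP to M06-2X/6-311+G(d,p)//B3LYP-D3(BJ)/def2-SVP the barrier, counted from the reactant at its lowest located minimum, rises by 4.8 kcal/mol; both barriers are in electronic energy in the gas phase.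

And with its second basis set? This time the calculation arrives at a 14.0 kcal/mol barrier above the reactant at its lowest located minimum, in electronic energy at M06-2X/def2-TZVP//B3LYP-D3(BJ)/def2-SVP in the gas phase. The step then carries a reaction energy of -26.5 kcal/mol between the reactant and the product, each at its lowest located minimum, in electronic energy at M06-2X/def2-TZVP//B3LYP-D3(BJ)/def2-SVP in the gas phase. From B3LYP-D3(BJ)/def2-SVP to M06-2X/def2-TZVP//B3LYP-D3(BJ)/def2-SVP the barrier, counted from the reactant at its lowest located minimum, rises by 4.8 kcal/mol; both barriers are in electronic energy in the gas phase.

Two levels remain, each a different functional with the basis set just used. The first of them yields a 12.1 kcal/mol barrier above the reactant at its lowest located minimum, in electronic energy at ωB97M-V/def2-TZVP//B3LYP-D3(BJ)/def2-SVP in the gas phase. Its partner for the whole step is a reaction energy of -26.2 kcal/mol between the reactant and the product, each at its lowest located minimum, in electronic energy at ωB97M-V/def2-TZVP//B3LYP-D3(BJ)/def2-SVP in the gas phase. From B3LYP-D3(BJ)/def2-SVP to ωB97M-V/def2-TZVP//B3LYP-D3(BJ)/def2-SVP the barrier, counted from the reactant at its lowest located minimum, rises by 2.9 kcal/mol; both barriers are in electronic energy in the gas phase.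

Last level. Here the saddle point stands at an 11.9 kcal/mol barrier above the reactant at its lowest located minimum, in electronic energy at ωB97X-D/def2-TZVP//B3LYP-D3(BJ)/def2-SVP in the gas phase. For the two ends of the step there is a reaction energy of -27.4 kcal/mol between the reactant and the product, each at its lowest located minimum, in electronic energy at ωB97X-D/def2-TZVP//B3LYP-D3(BJ)/def2-SVP in the gas phase. From B3LYP-D3(BJ)/def2-SVP to ωB97X-D/def2-TZVP//B3LYP-D3(BJ)/def2-SVP the barrier, counted from the reactant at its lowest located minimum, rises by 2.7 kcal/mol; both barriers are in electronic energy in the gas phase.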